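Student: How close can somebody come to the saddle point of this ring closure from the drawn structures alone?

Tutor: Let us begin with what the forecaster had in hand. It saw the two molecules as drawn, the list of bonds that change, the method and the medium. It saw no energy, no length and no bond order. To fix the names, partner A is `C[N-:2][N+:4]#[C:3]c1ccc(F)cc1`, which bears N2, C3 and N4, and partner B is `[CH:9]#[C:5]C`, which bears C5 and C9. In partner A the methyl-bearing N2 is drawn with a negative formal charge, N4 with a positive one, and C3 carries the fluorophenyl ring. In partner B the methyl group stands on C5 and a hydrogen on C9. The whole step is `C[N-:2][N+:4]#[C:3]c1ccc(F)cc1.C[C:5]#[CH:9]>>C[n:2]1[n:4][c:3](-c2ccc(F)cc2)[c:5](C)[cH:9]1`. C3-C5 forms and N2-C9 forms, so a ring of five atoms closes.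

The forecaster reasoned that the step gives a very stable ring at the cost of pi bonding only. From that it expected a strong release of energy, and it expected both new bonds to be still long at the saddle point. The forecaster thought that partner A reacts chiefly through its carbon end, so that C3-C5 should run ahead of N2-C9. Against this, the forecaster argued that C3 bears the aryl ring and has to meet the methylated C5, and it expected this to stretch the carbon-carbon contact somewhat. On balance, C3-C5 was still expected to be the shorter of the two contacts. For the barrier, the forecaster assumed that an addition of this kind to a simple alkyne costs little. It thought that the methyl group and the unfavourable orientation would each add something to that cost.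

Now to the calculation, geometry first. The optimised saddle point has the reacting atoms in a ring of five, with C3-C5 measuring 2.40 Å at the transition state. For this carbon-carbon contact, the forecast of 2.20 Å for C3-C5 came out 0.20 Å too short. The other contact appears in the same structure as N2-C9 measuring 2.34 Å. The forecast of 2.45 Å for N2-C9 came out 0.11 Å too long, which counts as a hit. The guess that C3-C5 would be the shorter of the two contacts, however, did not hold.

How far has the bonding come at these distances? A word on definitions is needed here: charges are IAO charges and bond orders are Wiberg bond orders in the IAO basis, at B3LYP-D3(BJ)/def2-SVP. By that yardstick, the bond order of C3-C5 at the transition state, 0.20, and that of N2-C9, 0.21, are about the same. Counted against the finished ring, the two forming bonds have made 16% of their change in bond order on average at the transition state. On the position of the saddle point along the path, the blind forecast that the transition state would be early holds: the transition state is early.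

What remains is the height. As a convention, energies are given in electronic energy at ωB97M-V/def2-TZVP//B3LYP-D3(BJ)/def2-SVP in the gas phase, unless something else is named, and a barrier is counted from the complex of the two partners. What bending the two molecules costs is seen in the distortion analysis, where the electronic distortion energy of partner A at B3LYP-D3(BJ)/def2-SVP in the gas phase, 9.9 kcal/mol, is larger than that of partner B, 6.2 kcal/mol. Against this cost stands an electronic interaction energy of -10.4 kcal/mol between the two distorted partners at the transition state at B3LYP-D3(BJ)/def2-SVP in the gas phase. The end of the path lies at a -106.2 kcal/mol reaction energy in electronic energy between the minima at the two ends of the path at ωB97M-V/def2-TZVP//B3LYP-D3(BJ)/def2-SVP in the gas phase. The climb itself comes out as a 14.0 kcal/mol barrier in electronic energy above the complex of the two partners at ωB97M-V/def2-TZVP//B3LYP-D3(BJ)/def2-SVP in the gas phase. Regarding that height, the blind forecast of 14.0 kcal/mol for the barrier in electronic energy above the complex of the two partners at ωB97M-V/def2-TZVP//B3LYP-D3(BJ)/def2-SVP in the gas phase came out exactly right, which counts as a hit.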